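`C[C@@H:3]1[C:7](=O)[C@H:1](C)[CH2:10]1>>C[CH:1]=[CH2:10].C[CH:3]=[C:7]=O` is the first reaction. `C=C(C)[N:6]([NH2:11])[CH2:4][OH:13]>>[H]/[N:11]=[N+:6](\C(=C)C)[CH2-:4].[OH2:13]` is the second reaction. Each drawing has one molecule on its left side and two on its right, and the labels mark the atoms that take part.

The first reaction starts from a cyclobutanone, a four-membered carbon ring with a ketone in it. Walking round the ring from the carbonyl carbon C7, one meets C1, which bears a methyl group and a hydrogen, then C10, a plain methylene carbon, then C3, which again bears a methyl group and a hydrogen, and so back to C7. The carbonyl oxygen sits on C7 and carries no label. The two methyl groups flank the carbonyl, one on each ring neighbour of C7, and C10 lies across the ring from it. C1 and C3 are both drawn as stereocentres.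

Two ring bonds break, and they lie opposite each other: C1-C7 and C3-C10. No new bond appears in this reaction, and the ring comes apart into two fragments. C1-C10, one of the two ring bonds that remain, rises to a double bond. C3-C7, the other one, rises to a double bond as well.

C1 and C10 leave as propene, with the methyl group of C1 at one end of the double bond and the methylene end C10 at the other. C3 and C7 leave as methylketene: C3 keeps its methyl group and its hydrogen, and C7 carries double bonds to C3 and to the oxygen. The six carbons divide into three for each product. At the end there is an alkene and a ketene, and the ring and both stereocentres are gone. All ten hydrogens stay on their carbons, and each bond that changes runs between two carbons of the ring.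

The level is ωB97M-V/def2-TZVP on geometries from B3LYP-D3(BJ)/def2-SVP in the gas phase throughout; each barrier is counted from the minimum at the reactant end of the path. A frequency calculation at B3LYP-D3(BJ)/def2-SVP gives the zero-point and thermal terms; the temperature is 298.15 K. The first reaction's barrier in kcal/mol: electronic energy 54.8; with zero-point energy 52.2; enthalpy 52.5; free energy (harmonic, 1 atm) 52.1; free energy (low modes after Grimme, 1 M) 51.9.

The second reaction starts from a hydrazine with no ring in it. N6 is the centre of the drawing: it has three neighbours and no hydrogen. The three are N11, C4, and a propenyl group bound through its central carbon, which also holds a methyl group and a terminal methylene. N11 is an amino nitrogen with two hydrogens, one of them named H11. C4 is a methylene carbon that carries the hydroxyl group, and the oxygen of that group is O13.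

Two bonds break here, C4-O13 and N11-H11, and one bond forms, O13-H11. H11 sits on N11, O13 sits on C4, and N6 lies between N11 and C4, so the hydrogen passes between two groups that are both attached to N6. O13 keeps the hydrogen it already held, and it goes off as water with the former H11 as its second hydrogen.

The other product keeps all four carbons and both nitrogens. N11 now holds one hydrogen, and the two nitrogens are drawn with a double bond between them where the reactant has a single one. This product carries formal charges, plus on N6 and minus on C4, while the reactant carries none. The link between C4 and N6 is drawn single on both sides, and the propenyl group keeps its carbon-carbon double bond. Ten hydrogens go in; eight stay on the charged product and two leave in the water.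

From electronic energy to free energy, the second reaction's barrier in kcal/mol reads 55.3 (electronic energy), 50.1 (zero-point energy added), 50.3 (enthalpy), 49.8 (free energy, harmonic, 1 atm), 50.0 (free energy, low modes after Grimme, 1 M).

Both drawings begin with a single molecule on the left. From 1 atm to 1 M neither free-energy barrier moves: in each reaction one species becomes one saddle point. The low modes' treatment after Grimme moves the first reaction's barrier by about -0.1 and the second's by about +0.3 kcal/mol in the last step, apart from the standard state.

Read off the drawings, the two reactions share an outline: one molecule goes in, two come out, and two bonds break. They part in the kind of atoms involved. The cyclobutanone comes apart along carbon-carbon bonds alone, whereas the hydrazine changes at bonds among carbon, nitrogen, oxygen and hydrogen. The cyclobutanone opens a ring; the hydrazine has none to open. The ring compound gains no new bond between atoms that were apart, and the hydrazine gains one, to hydrogen. The ring compound gives two uncharged molecules with no formal charges anywhere, and the hydrazine gives water beside a product with a plus and a minus on neighbouring atoms. The oxygen of the ketone stays on its carbon, and the oxygen of the hydroxyl group leaves its carbon.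

Side by side, in the second reaction a hydrogen is among the atoms whose bonds form or break, in the first reaction none is; both start from one molecule and end as more than one; the two are paired because their electronic barriers lie within 5.0 kcal/mol, their heavy atoms within three, they share no molecule and are not of one class. In electronic energy the two barriers lie within 1.0 kcal/mol of each other; in free energy (low modes after Grimme, 1 M) the first reaction's is the higher by 1.9 kcal/mol. Zero-point energy gives +2.6, the step to enthalpy +0.1, the step to free energy +0.1 and the last step -0.4 kcal/mol to the first reaction's barrier less the second's: in sum +2.4 kcal/mol, from -0.5 kcal/mol in electronic energy to +1.9 kcal/mol in free energy (low modes after Grimme, 1 M); a plus raises the first reaction's barrier against the second's. No other step moves the gap as far as zero-point energy does; among pairs of this kind (a hydrogen at the changing bonds in one reaction alone; both from one molecule to more than one) drawn as this one is, computed alike, in which one step leads at all, it is that step in 81 of every 100. With zero-point energy the second reaction's barrier changes by -5.2 and the first reaction's by -2.6 kcal/mol: the lower step, by 2.6 kcal/mol, is the second reaction's.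

N11-H11 sits on the amino end of the hydrazine, on the nitrogen joined to N6, which also carries C4 with its hydroxyl group. In the calculation, above 2,500 cm-1 the first reaction has ten modes in the reactant and ten at the saddle point, the second ten and nine; in both the first count equals the number of bonds to hydrogen atoms; the second reaction has one such mode fewer at its saddle point and one bond to hydrogen that breaks, N11-H11; the first reaction has none fewer and none that breaks.

Between the stretches of the bonds to hydrogen and everything else, the first reaction's zero-point step has +0.8 from the modes above 2,500 cm-1 and -3.4 kcal/mol from all other modes together, the second's -4.5 and -0.7 kcal/mol: the part of the modes above 2,500 cm-1 is the lower in the second reaction, by 5.3 kcal/mol.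

With the cyclobutanone and the hydrazine side by side, in this pair, as in 82 of 100 of its kind, the lower zero-point step is that of the reaction with a hydrogen among the atoms whose bonds form or break; here every pair of the kind is counted, whichever step leads, and only the two zero-point steps are compared. The modes above 2,500 cm-1 are the stretches of the bonds to hydrogen; in the second reaction the hydrogen whose bond breaks has no such stretch at the saddle point, and that stretch's zero-point energy comes off the barrier; the modes above 2,500 cm-1 put 5.3 kcal/mol between the two zero-point steps, and all other modes together take back 2.7 kcal/mol of it.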